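`CO[C:4]1=[CH:6][C:7](=O)[C@H:1]1CC#N>>CO/[C:4]([CH:6]=[C:7]=O)=[CH:1]\CC#N`

`CO[C:4]1=[CH:6][C:7](=O)[C@@H:1]1C1OCCO1>>CO/[C:4]([CH:6]=[C:7]=O)=[CH:1]\C1OCCO1`

The pair shown is made of two reactions of a single class: from left to right as drawn, an electrocyclic ring opening of a cyclobutenone to a vinylketene each time.

The cyanomethyl member and the 1,3-dioxolan-2-yl member share one core: on the left-hand side of each stands a cyclobutenone, a four-membered carbon ring with a ketone and a methoxy group. The methoxy group stands on C4, which is double-bonded to C6. C6 is joined to the carbonyl carbon C7, and C1, a ring carbon with one hydrogen, links C7 to C4. On the right-hand side of each stands an open-chain vinylketene. In both reactions C7-C1 breaks, and the ring is gone. C4-C1 rises to a double bond, and C7-C6 rises to a double bond. C7 thus carries two double bonds, one to C6 and one to its oxygen. C6-C4 drops to a single bond. No bond joins two atoms that are unbonded on the left-hand side. The one group that is changed stands on C1 on both sides, directly on an atom whose bonds change. In the cyanomethyl member it is a methylene bonded to C1, and the cyano group stands on that methylene. In the 1,3-dioxolan-2-yl member it is a five-membered ring with two oxygens, attached through the carbon between those oxygens.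

The four reaction energies are electronic energies, computed for the gas phase; for both members the reaction energy is taken between the reactant and the product, each at its lowest located minimum, right-hand side less left-hand side; two reaction energies within 1.0 kcal/mol of each other are too close to call; otherwise the more negative one is named as the lower; the same structures, those optimised at B3LYP-D3(BJ)/def2-SVP, are used at both levels.

The cyanomethyl member's reaction energy at B3LYP-D3(BJ)/def2-SVP amounts to 4.7 kcal/mol, the 1,3-dioxolan-2-yl member's to 6.0 kcal/mol; the two differ by 1.3 kcal/mol, with the cyanomethyl member the lower.

At B3LYP-D3(BJ)/def2-TZVP, 2.9 kcal/mol is computed as the reaction energy of the cyanomethyl member, 3.4 kcal/mol as that of the 1,3-dioxolan-2-yl member, 0.5 kcal/mol from each other: no lower member is named.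

The difference, the 1,3-dioxolan-2-yl member's reaction energy less the cyanomethyl member's, is what a formal exchange would cost or give: the 1,3-dioxolan-2-yl member's reaction forwards together with the cyanomethyl member's backwards.

From B3LYP-D3(BJ)/def2-SVP to B3LYP-D3(BJ)/def2-TZVP, -1.8 kcal/mol is the shift of the cyanomethyl member's reaction energy and -2.6 kcal/mol that of the 1,3-dioxolan-2-yl member's: the difference goes from +1.3 kcal/mol to +0.5 kcal/mol, a change of 0.8 kcal/mol.

For this class the count runs over 350 pairs, which draw on 307 reactions: one reaction energy shifts by 1.9 kcal/mol and a pair's difference by 0.7 kcal/mol (median sizes); in eight pairs out of ten the difference changes by 1.4 kcal/mol at most; a lower member is named at B3LYP-D3(BJ)/def2-SVP in 259 pairs; at B3LYP-D3(BJ)/def2-TZVP that member stays lower in 220, gives way in none, and the call is too close in 39; this pair was itself counted.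

Looking ahead to the next pair of this class, carry the difference at B3LYP-D3(BJ)/def2-SVP over unchanged; eight times out of ten the difference at B3LYP-D3(BJ)/def2-TZVP lies within 1.4 kcal/mol of that; the ranking is kept in 220 of 259 ranked pairs; for a single reaction energy the median shift is 1.9 kcal/mol, two times the difference's 0.7 kcal/mol or more; the counts compare one setting with the other and give no verdict on either level.

This pair's own difference changes by 0.8 kcal/mol between the two settings, within the rule's 1.4 kcal/mol; the cyanomethyl member lies lower at B3LYP-D3(BJ)/def2-SVP, while at B3LYP-D3(BJ)/def2-TZVP no lower member can be named.

How often such an estimate holds was counted on some computed cases of the class; for further cases it may hold less often.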